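`CO[C:5](=[CH2:3])[O:7][CH2:9][C:1](c1ccco1)=[CH2:6]`

Start with the ring of atoms in which the bonds change: C3, C5, O7, C9, C1 and C6. In the reactant `CO[C:5](=[CH2:3])[O:7][CH2:9][C:1](c1ccco1)=[CH2:6]` these six atoms make an open chain. C3 is a methylene end doubly bonded to C5, and C5 carries a methoxy group and O7. O7 is bonded to the methylene C9, C9 to C1, and C1 bears the furyl ring and the methylene end C6.

What has to happen to reach `CO[C:5]([CH2:3][CH2:6][C:1](c1ccco1)=[CH2:9])=[O:7]`? C3-C6 forms and O7-C9 breaks. Along with that, C5-O7 rises to a double bond and C9-C1 rises to a double bond, while C3-C5 drops to a single bond and C1-C6 drops to a single bond. The methoxy group on C5 and the furyl ring on C1 stay as they are. At the saddle point the reacting atoms form a ring of six atoms, and its shape is a boat.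

Now you need a word on the energies: energies are given in electronic energy at B3LYP-D3(BJ)/def2-SVP in the gas phase, unless something else is named, and a barrier is counted from the reactant at its lowest located minimum. The structures were optimised at B3LYP-D3(BJ)/def2-SVP, and each of the two other levels is a single point on those structures. How high is the barrier of this step? What does the number do when you go to the other levels?

Take the shifts to begin with. Set against B3LYP-D3(BJ)/def2-SVP, ωB97X-D/6-311+G(d,p)//B3LYP-D3(BJ)/def2-SVP raises the barrier, counted from the reactant at its lowest located minimum, by 3.9 kcal/mol, both in electronic energy in the gas phase. Next you keep that functional and change the basis set: set against B3LYP-D3(BJ)/def2-SVP, ωB97X-D/def2-TZVP//B3LYP-D3(BJ)/def2-SVP raises the barrier, counted from the reactant at its lowest located minimum, by 5.0 kcal/mol, both in electronic energy in the gas phase.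

And the barriers themselves, in the same order of levels? In the calculation, keeping the structures of the saddle point and of the minima on both sides as B3LYP-D3(BJ)/def2-SVP gave them, the barrier in electronic energy above the reactant at its lowest located minimum in the gas phase is 21.4 kcal/mol at B3LYP-D3(BJ)/def2-SVP, 25.3 kcal/mol at ωB97X-D/6-311+G(d,p) and 26.4 kcal/mol at ωB97X-D/def2-TZVP.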